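Bonds to make in `C/[N+:3]([CH2-:5])=[CH:8]/[C:2](C)=O.COCC[C:1]#[CH:6]>>COCC[C:1]1=[CH:6][CH2:5][N:3](C)[C@H:8]1[C:2](C)=O`: C8-C1 and C5-C6. Nothing is drawn as breaking. In `[CH2-:5]/[N+:3](C)=[CH:8]\[C:2](C)=O`, C5 is the methylene end and C8 is the carbon bearing the acetyl group, with N3 between them and a methyl group on N3. The drawing puts a positive charge on N3 and a negative charge on C5, and the product carries neither. In the alkyne `[CH:6]#[C:1]CCOC`, C6 is the terminal carbon and C1 carries the methoxyethyl chain. C1-C6 is drawn as a triple bond there and as a double bond in `COCC[C:1]1=[CH:6][CH2:5][N:3](C)[C@H:8]1[C:2](C)=O`, and N3-C8 goes from a double bond to a single bond. The atoms C1, C6, C5, N3 and C8 make up the ring of the product, and C8 is a stereocentre in it.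

As drawn, from left to right, this step is a 1,3-dipolar cycloaddition of an azomethine ylide to an alkyne.

All the geometries come from one level: the saddle point and the minima on both sides were optimised at B3LYP-D3(BJ)/def2-SVP in the gas phase. The transition state is the one with the acetyl carbonyl group s-cis to the N3-C8 double bond. Every other level in these notes is a single point on those structures. How high is the saddle point at the geometry's own level? How far from that number does each other level put it? And what happens to the reaction energy from level to level?

Unless something else is named, an energy here is an electronic energy at B3LYP-D3(BJ)/def2-SVP in the gas phase and a barrier is counted from the separated molecules. For this saddle point the calculation gives a barrier of 2.1 kcal/mol above the separated molecules, in electronic energy at B3LYP-D3(BJ)/def2-SVP in the gas phase. The whole step comes out with a reaction energy of -71.0 kcal/mol between the separate, relaxed molecules of the two sides, in electronic energy at B3LYP-D3(BJ)/def2-SVP in the gas phase.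

Now the single points, one level at a time, beginning with ωB97X-D/def2-TZVP. On the same structures the saddle point has a barrier of 9.1 kcal/mol above the separated molecules, in electronic energy at ωB97X-D/def2-TZVP//B3LYP-D3(BJ)/def2-SVP in the gas phase. For the whole step there is a reaction energy of -70.7 kcal/mol between the separate, relaxed molecules of the two sides, in electronic energy at ωB97X-D/def2-TZVP//B3LYP-D3(BJ)/def2-SVP in the gas phase. Against the reference, the shift is plain: with B3LYP-D3(BJ)/def2-SVP as the reference, ωB97X-D/def2-TZVP//B3LYP-D3(BJ)/def2-SVP gives a barrier, counted from the separated molecules, that is 7.0 kcal/mol higher, in electronic energy in the gas phase.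

Next up is B3LYP/6-31G(d). Here the calculation finds a barrier of 12.5 kcal/mol above the separated molecules, in electronic energy at B3LYP/6-31G(d)//B3LYP-D3(BJ)/def2-SVP in the gas phase. The step as a whole has a reaction energy of -61.7 kcal/mol between the separate, relaxed molecules of the two sides, in electronic energy at B3LYP/6-31G(d)//B3LYP-D3(BJ)/def2-SVP in the gas phase. Note the shift as well: with B3LYP-D3(BJ)/def2-SVP as the reference, B3LYP/6-31G(d)//B3LYP-D3(BJ)/def2-SVP gives a barrier, counted from the separated molecules, that is 10.4 kcal/mol higher, in electronic energy in the gas phase.

The remaining level is B3LYP-D3(BJ)/6-31G(d). With B3LYP-D3(BJ)/def2-SVP as the reference, B3LYP-D3(BJ)/6-31G(d)//B3LYP-D3(BJ)/def2-SVP moves the barrier, counted from the separated molecules, by no more than 1.0 kcal/mol, in electronic energy in the gas phase: the two values count as about the same. The whole step has a reaction energy of -72.6 kcal/mol between the separate, relaxed molecules of the two sides, in electronic energy at B3LYP-D3(BJ)/6-31G(d)//B3LYP-D3(BJ)/def2-SVP in the gas phase. The saddle point itself stands at a barrier of 1.1 kcal/mol above the separated molecules, in electronic energy at B3LYP-D3(BJ)/6-31G(d)//B3LYP-D3(BJ)/def2-SVP in the gas phase, alongside a barrier of 9.3 kcal/mol above the complex of the two partners, in electronic energy at B3LYP-D3(BJ)/6-31G(d)//B3LYP-D3(BJ)/def2-SVP in the gas phase. One caution: in a basis of this size each partner borrows the other's basis functions once the two are close, which lowers the complex and the transition state by a few kcal/mol against the separated molecules (basis-set superposition).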